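What could the forecaster see? It had the structures, the bonds that change, the level and the medium. Not one number from the calculation reached it. The step as drawn is this: `CC(=O)c1ccc([C:8]2=[CH:1][C:4](=[O:5])[C:3](=[O:6])[N:2]2C)cc1>>CC(=O)c1ccc(/[C:8]([CH:1]=[C:4]=[O:5])=[N:2]\C)cc1.[C-:3]#[O+:6]`. As drawn, from left to right, this step is a loss of carbon monoxide from a pyrrole-2,3-dione to an imidoylketene.

The five-membered ring holds N2, C3, C4, C1 and C8. C3 carries O6 and is bonded to N2 and C4, C4 carries O5, N2 carries a methyl group, and C8 carries the para acetylphenyl group. Two bonds break, N2-C3 and C3-C4, and C3 leaves with O6. In the open chain, N2 is doubly bonded to C8, C1 is doubly bonded to C4, and C1-C8 has dropped from a double to a single bond; in the carbon monoxide, C3-O6 has risen from a double to a triple bond.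

The forecaster reasoned that C3-C4 was the weakest link of the ring because it joined two carbonyl carbons. The forecaster expected that bond to stretch a long way by the transition state. N2-C3 was thought to be an amide-type bond stiffened by donation from the nitrogen lone pair, and it should lengthen only moderately. The forecaster argued that cutting an amide bond and a carbon-carbon bond to make a ketene would cost real enthalpy. The stable diatomic and the gain in entropy should repay that cost only in part. The forecaster concluded that one bond far along and the other partway would place the transition state at a central position.

What must be established first is the nature of the structure under test. The saddle point carries a single imaginary frequency of 212i cm-1, and the path has a single stage.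

How far does the first breaking bond stretch? The optimised structures have N2-C3 at 1.40 Å at the reactant end of the path and N2-C3 at 2.08 Å at the transition state. The forecast of 1.72 Å for N2-C3 came out 0.36 Å too short.

And the bond between the two carbonyl carbons? Here the calculation has C3-C4 at 1.57 Å at the reactant end of the path and C3-C4 at 2.29 Å at the transition state. The forecast of 2.05 Å for C3-C4 came out 0.24 Å too short.

Which motion carries the molecule across? N2-C3 makes up 38% of the stretching of the two breaking bonds in the imaginary mode, and C3-C4 makes up 62% of the stretching of the two breaking bonds in the imaginary mode.

Lengths alone leave the electrons unaccounted for, so a second measure is needed. By bond order is meant the Wiberg bond order in the IAO basis, by charge the IAO charge, at B3LYP-D3(BJ)/def2-SVP. What remains of the two breaking bonds? The bond order of C3-C4 at the transition state, 0.23, is smaller than that of N2-C3, 0.32. Elsewhere in the framework stand an N2-C8 bond order of 1.67 at the transition state, a C4-C1 bond order of 1.51 and a C1-C8 bond order of 1.15. The carbonyl groups at C3 and C4 come with a C3-O6 bond order of 2.32 and a C4-O5 bond order of 2.00.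

What happens to the charges? The departing carbon has a charge of 0.37 e on C3 at the reactant end of the path and a charge of 0.17 e on C3 at the transition state. For its neighbour C4 the values are a charge of 0.30 e on C4 at the reactant end of the path and a charge of 0.44 e on C4 at the transition state. N2 shows a charge of -0.17 e on N2 at the reactant end of the path and a charge of -0.23 e on N2 at the transition state.

Where on the path does this structure stand? N2-C3 has made 73% of its change in bond order, and C3-C4 has made 74% of its change in bond order. The two breaking bonds have made 73% of their change in bond order on average. The calculation assigns the pair a synchronicity of 0.99 at the transition state. The blind forecast that the transition state would be central does not hold: this is a late transition state.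

That leaves the price of the step. The level is PBE0-D3(BJ)/def2-TZVP//B3LYP-D3(BJ)/def2-SVP in the gas phase and the energies are given in free energy (low modes after Grimme, 1 M), unless something else is named; a barrier is counted from the reactant at its lowest located minimum. The calculation assigns the step a reaction energy of 26.9 kcal/mol in free energy (low modes after Grimme, 1 M) between the separate, relaxed molecules of the two sides at PBE0-D3(BJ)/def2-TZVP//B3LYP-D3(BJ)/def2-SVP in the gas phase.

What does a continuum medium do to the climb? Going from the gas phase to a conductor-like polarizable continuum model of toluene at B3LYP-D3(BJ)/def2-SVP, in electronic energy, raises the barrier, counted from the reactant at its lowest located minimum, by 2.8 kcal/mol. Going from the gas phase to a conductor-like polarizable continuum model of acetonitrile at B3LYP-D3(BJ)/def2-SVP, in electronic energy, raises the barrier, counted from the reactant at its lowest located minimum, by 5.3 kcal/mol.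

And how much hangs on the choice of method? Keeping the structures of the saddle point and of the minima on both sides as B3LYP-D3(BJ)/def2-SVP gave them, the barrier in free energy (low modes after Grimme, 1 M) above the reactant at its lowest located minimum in the gas phase is 40.7 kcal/mol at B3LYP-D3(BJ)/def2-SVP, 38.8 kcal/mol at B3LYP/6-31G(d), 36.1 kcal/mol at B3LYP-D3(BJ)/def2-TZVP, 38.4 kcal/mol at M06-2X/6-311+G(d,p) and 44.2 kcal/mol at PBE0-D3(BJ)/def2-TZVP. The blind forecast of 35.0 kcal/mol for the barrier in free energy (low modes after Grimme, 1 M) above the reactant at its lowest located minimum at PBE0-D3(BJ)/def2-TZVP//B3LYP-D3(BJ)/def2-SVP in the gas phase came out 9.2 kcal/mol too low. For steps of this kind the more reliable ωB97M-V/def2-TZVP puts the reaction energy about 11 kcal/mol lower than PBE0-D3(BJ)/def2-TZVP does, which would make it about +16 kcal/mol in free energy for this step.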